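`COC(=O)[C:6]1=[C:7](C2CCC2)[O:1][C:8](=[O:4])[C:5]1=[O:9]`

Study notes, cyclobutyl case. Reading the drawing first: the reactant holds a five-membered ring. That ring runs O1, C8, C5, C6, C7 and back to O1. The cyclobutyl group sits on C7, and the methyl ester group sits on C6, right next to C5. C8 bears O4 as a carbonyl oxygen and C5 bears O9 the same way. C8 and C5 are bonded to each other, so two carbonyl carbons stand side by side. O1 is the one ring oxygen, and it links C7 to C8.

The reaction as drawn is `COC(=O)[C:6]1=[C:7](C2CCC2)[O:1][C:8](=[O:4])[C:5]1=[O:9]>>COC(=O)[C:6]([C:7](C1CCC1)=[O:1])=[C:5]=[O:9].[C-:8]#[O+:4]`.

As drawn, from left to right, this step is a loss of carbon monoxide from a furan-2,3-dione to an alpha-oxoketene.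

Two bonds break, O1-C8 and C8-C5, so C8 and O4 leave as carbon monoxide. In the drawing, O1-C7 rises to a double bond, C6-C7 drops to a single bond, C5-C6 rises to a double bond and C8-O4 rises to a triple bond.

From the structures one would expect the lone pair on O1 to push electron density through C7 and C6 toward C5. The forecaster reasoned that this push would weaken O1-C8 first and that C8-C5 would give way next. The forecaster judged the two cleavages to be very different in character, so it expected a path in two stages. The forecaster thought that the good leaving ability of carbon monoxide would keep the barrier moderate. The transition state should be central, with both bonds partly broken and the new pi system only partly formed.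

Now the calculation. Energies are given in electronic energy at B3LYP-D3(BJ)/def2-SVP in the gas phase, unless something else is named, and a barrier is counted from the minimum at the reactant end of the path. The bond orders are of Wiberg's kind, in the IAO basis.

On the two ring bonds at C8, at 2% of the stretch of the path in which the bonds change the electronic energy at B3LYP-D3(BJ)/def2-SVP in the gas phase is 5.0 kcal/mol above the minimum at the reactant end of the path, with O1-C8 at 1.47 Å (bond order 0.86), C8-C5 at 1.63 Å (0.83).

Where does the transition state lie? The transition state comes at 51% of the stretch of the path in which the bonds change. The blind forecast that the transition state would be central does not hold: judged by how far the bond changes have come, the transition state is late.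

How high does it stand? The calculation gives a 28.2 kcal/mol barrier in electronic energy above the minimum at the reactant end of the path at B3LYP-D3(BJ)/def2-SVP in the gas phase. Beside that comes a 27.7 kcal/mol barrier in electronic energy above the minimum at the reactant end of the path at ωB97M-V/def2-TZVP//B3LYP-D3(BJ)/def2-SVP in the gas phase. On the height, the blind forecast of 30.0 kcal/mol for the barrier in electronic energy above the minimum at the reactant end of the path at B3LYP-D3(BJ)/def2-SVP in the gas phase came out 1.8 kcal/mol too high, which counts as a hit.

And do O1-C8 and C8-C5 change together or one after the other? The blind forecast that O1-C8 would change before C8-C5 along the path stays open: the calculation does not settle it. As to the shape of the path, the forecast that the path would run in two stages does not hold: along the path the bonds change in one stage.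

At C8 again, at 97% of the stretch of the path in which the bonds change the electronic energy at B3LYP-D3(BJ)/def2-SVP in the gas phase is 23.4 kcal/mol above the minimum at the reactant end of the path, with O1-C8 at 2.45 Å (bond order 0.08), C8-C5 at 2.71 Å (0.04).

At 97% of that stretch the path is not yet at its end: the energy there lies 7.4 kcal/mol above the minimum at the product end of the path. The step has a reaction energy of 16.0 kcal/mol in electronic energy between the minima at the two ends of the path at B3LYP-D3(BJ)/def2-SVP in the gas phase.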